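The forecaster of this case could see the structures and the bonds that change, and it could see no number from the calculation. The step as drawn is `c1(C(=O)NCc2ccc(cc2)C(C)(C)C)[c:1](c(nn1C)[C@@H](F)C(F)(F)F)[Cl:9].c1ccc[n-:7]1>>FC(F)(F)[C@H](F)c1[c:1](-[n:7]2cccc2)c(C(=O)NCc2ccc(cc2)C(C)(C)C)n(n1)C.[Cl-:9]`. The substrate carries a ring of five atoms, two of them nitrogens. The carbons on either side of C1 bear the fluorinated alkyl group and the amide group, and C1 itself bears Cl9. N7 is the nitrogen of the pyrrolide. C1-N7 forms and C1-Cl9 breaks.

The step is an attack of an anionic nucleophile at an aromatic carbon that carries a halogen.

The forecaster reasoned that this ring position would normally be the most electron-rich carbon of the pyrazole. It thought that the amide carbonyl and the fluorinated group would activate the ring only weakly. The forecaster judged the soft pyrrolide to be only a moderate nucleophile. The forecaster argued that the anion would bind tightly to the acidic amide hydrogen, and that much of this binding would have to be given up at the saddle point. Chloride should be a good leaving group, but the forecaster concluded that this would do little to offset the poor activation of the ring. The forecaster expected C1-Cl9 to be clearly stretched at the saddle point. It reasoned that the poorly stabilised ring would need considerable bonding from the nucleophile to push chloride out, so C1-N7 should be long but considerably bonded.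

The measure is gas-phase free energy (298 K and 1 atm, low modes treated after Grimme), from the partners' complex. The neural network potential OrbMol v2 produced both energies and geometries.

The balance of the whole step is a -34.2 kcal/mol reaction energy, from start to end of the path, the products staying together as one complex. For the height of the step, the calculation arrives at a 28.7 kcal/mol barrier. The blind guess of 30.0 kcal/mol for the barrier was 1.3 kcal/mol too high. Only one starting arrangement and conformer of the partners was followed.

The structure of the saddle point is the next question. The charges and the Wiberg bond orders stem from GFN2-xTB. The computed structure has a bond order of 0.40 for C1-N7 in the transition state and a bond order of 0.88 for C1-Cl9.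

The bond that forms comes out with C1-N7 measuring 1.41 Å at the product end and C1-N7 at 1.95 Å at the saddle point. The forecast of 1.85 Å for C1-N7 came out 0.10 Å too short. On the bond that breaks, the computed geometries show C1-Cl9 of length 1.71 Å at the path's reactant end and C1-Cl9 at 1.79 Å at the transition state. The guess of 2.20 Å for C1-Cl9 turned out 0.41 Å too long. The potential was trained to match ωB97M-V/def2-TZVPD. To match DFT on similar steps, the energy of the saddle point was lowered by three tenths of a kcal/mol. Not drawn is a hydrogen bond at the start, from a hydrogen on nitrogen of the substrate to N7.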